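In `[O:10]=[C:5]=[CH:6][C:7](=[O:9])Cl` a carbonyl group bearing chlorine at C7 and the ketene carbon C5 are both attached to C6, and in the aldehyde `C[CH:8]=[O:4]`, acetaldehyde, a methyl group sits on the carbonyl carbon C8. With every reacting atom labelled, the two sides are `Cl[C:7]([CH:6]=[C:5]=[O:10])=[O:9].C[CH:8]=[O:4]>>C[C@H:8]1[O:9][C:7](Cl)=[CH:6][C:5](=[O:10])[O:4]1`. The step drawn here, read from left to right, is a [4+2] cycloaddition of an alpha-oxoketene with a carbonyl compound to a 1,3-dioxin-4-one. The left side holds two separate molecules, the chlorine-bearing ketene and acetaldehyde; the right side holds one, `C[C@@H:8]1[O:4][C:5](=[O:10])[CH:6]=[C:7](Cl)[O:9]1`, with a six-membered ring containing two oxygen atoms. Two bonds are new on the product side: O9-C8 joins the oxygen of the acid chloride group to the aldehyde carbon, and C5-O4 joins the ketene carbon to the aldehyde oxygen. No pair of bonded atoms comes apart; what is gone is the second bond of three drawn double bonds. O9-C7 drops to a single bond, C6-C5 drops to a single bond, and C8-O4 drops to a single bond. C7-C6 rises to a double bond. C8 is a stereocentre in the product, drawn as one enantiomer. Geometries, harmonic frequencies and energies are all computed at B3LYP-D3(BJ)/def2-SVP in the gas phase; in this class two molecules become one; each reaction energy is the difference between the separate, relaxed molecules of the two sides: what the product side has, less what the reactant side has; 298.15 K, every species an ideal gas at 1 atm. For this step the calculation gives a reaction energy of -22.5 kcal/mol in electronic energy and of -3.2 kcal/mol in free energy: its correction is +19.3 kcal/mol. Two molecules end as one, so free motion has turned into vibration: the entropy term alone comes to +15.4 kcal/mol; beside the entropy term stands +3.9 kcal/mol of zero-point energy and thermal enthalpy. Over 22,021 computed steps of every class in which two molecules become one (up to 28 non-hydrogen atoms), the middle one of the corrections is +18.1 kcal/mol; four in five stay between +16.1 kcal/mol and +19.7 kcal/mol; a step of an unknown class can go by this: add 18.1 kcal/mol to its electronic reaction energy, give or take 2.0 kcal/mol. That count is mostly of cycloadditions, though, and a whole class of any kind can lie outside its margin, often at about 15 kcal/mol. In this class by itself 473 steps are counted: a median correction of +19.7 kcal/mol, with four in five from +18.8 kcal/mol to +20.5 kcal/mol; this step lies inside that range. The reaction energy in free energy of a further step of this class is estimated by its electronic reaction energy plus 19.7 kcal/mol, the margin being 0.9 kcal/mol, that range's farthest reach from its median; it is the correction's spread that the margin measures: how accurate the reaction energy is at this level is another matter. Worked on this step, the rule by the count of molecules gives -4.4 kcal/mol; computed: -3.2 kcal/mol; 1.2 kcal/mol apart, inside the count's margin of 2.0 kcal/mol. The class's rule yields -22.5 kcal/mol plus 19.7 kcal/mol, that is -2.8 kcal/mol, and leaves 0.4 kcal/mol to the computed -3.2 kcal/mol: inside the class's margin of 0.9 kcal/mol; the nearer estimate is the class's.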